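A benzene ring bearing a cyano group and a benzene ring bearing a fluorine are joined by a single bond, and the second ring also carries a fused heteroaromatic unit, an imidazopyrimidine with a trifluoromethyl group: `N#[C:2][c:3]1ccc[cH:7][c:4]1-[c:10]1[c:1]([F:8])ccc(-c2cnc3nc(C(F)(F)F)ccn23)[cH:5]1`. No bond forms or breaks: this is a turn about the bond that joins two aromatic rings, through the flat form. The axis of the motion is C4-C10, and every other atom in the structure travels with one ring or the other. The coordinates and energies were obtained with the neural network potential OrbMol v2. The imidazopyrimidine is attached at the ring carbon bonded to C5, and its trifluoromethyl group sits at the far end of the fused unit. Next to the axis, C7 bears a hydrogen, C3 bears a cyano group, C5 bears a hydrogen and C1 bears a fluorine. The cyano group extends outward from C3 through C2, H7 is bonded to C7, H5 to C5, and F8 to C1. Going through the plane brings C3 past C5 and C7 past C1.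

The drawing gives the connections and leaves the shape open. How far from the plane do the rings rest at the start, and how nearly do they reach it at the saddle point? When the cyano group on C3 passes C5, how near do C2 and H5 come? What is the nearest contact on the opposite edge? Do the axis bond and the angle at C10 give way? What does the passage cost, and does the final form lie level with the start?

The torsion comes first. The twist about C4-C10 passes from about 55° at the start to 5° at the saddle and to about 55° at the end. The torsion C3-C4-C10-C1 is 176° at the transition state. The contacts follow, edge by edge, with the cyano group taken first. At the saddle point, where C3 meets C5, C2···H5 is down to 2.09 Å. On the edge where C7 faces C1, the closest contact at the transition state is H7···F8 at 1.97 Å. The framework around the axis answers the remaining questions of shape. At the transition state the angle C4-C10-C5 comes to 122°; it is 121° at the start and 121° at the end. C4-C10 stands at 1.50 Å in the transition state, against 1.48 Å at the start and 1.48 Å at the end.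

The energies belong to the same calculation. The potential imitates ωB97M-V in def2-TZVPD. With the geometries in place, the profile can be read in order. Barriers count from the starting minimum, in gas-phase electronic energy, except where stated. The ascent to the saddle point requires a barrier of 10.2 kcal/mol in electronic energy. The path began from one starting conformer. Thermal terms enter next, and the same step carries a free energy barrier of 11.1 kcal/mol at 298 K (Grimme's treatment of low modes). Beyond the saddle point the path descends to the final form, which faces a return barrier of 6.4 kcal/mol in electronic energy. Counted from the start, the final form is 3.8 kcal/mol higher in electronic energy. In free energy at 298 K, end minus start is 3.5 kcal/mol. One limit on this account concerns the other way the rings can pass each other. Only this passage was computed, not the one that brings C3 past C1.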